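`CC(C)=[N+:1]([O-:2])[C@@H:9](C)O`

Let us start with the bonds: C9-O2 forms and C9-N1 breaks, and nothing else on the skeleton is rebuilt. Look at the starting material, `CC(C)=[N+:1]([O-:2])[C@@H:9](C)O`. N1 carries a formal positive charge and holds three partners: the carbon of the double bond with its two methyl groups, the oxide oxygen O2 with its formal negative charge, and C9. What sits on C9? A methyl group, a hydroxyl group and a hydrogen. Now look at the product, `CC(C)=[N:1][O:2][CH:9](C)O`. The formal charges are gone, N1 keeps its double bond to carbon, and C9 is attached to O2. So the carbon group moves from one atom to its direct neighbour, all within a single molecule and in a single step.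

Where do the structures for this step come from? The saddle point and the minima on both sides of it were optimised at B3LYP-D3(BJ)/def2-SVP, and every other level you will meet here is a single point on those geometries. That leaves you with two questions. How high is the barrier for this shift? And what number does each of the other levels return for it? You need a convention before any energy: barriers are counted from the minimum at the reactant end of the path; unless something else is named they are given in electronic energy, in the gas phase, at B3LYP-D3(BJ)/def2-SVP.

Take the levels one by one, beginning with the geometry's own and then the other three. For this migration, on the geometries optimised at B3LYP-D3(BJ)/def2-SVP, the saddle point's and those of the minima on both sides, the barrier in electronic energy above the minimum at the reactant end of the path in the gas phase comes to 55.7 kcal/mol at B3LYP-D3(BJ)/def2-SVP, 54.6 kcal/mol at B3LYP/def2-SVP, 59.2 kcal/mol at M06-2X/def2-TZVP and 55.6 kcal/mol at ωB97M-V/def2-TZVP.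

What about the energy between the two ends of the path? At the geometry's own level the calculation gives a -12.3 kcal/mol reaction energy in electronic energy between the minima at the two ends of the path at B3LYP-D3(BJ)/def2-SVP in the gas phase. The second level in the row yields a -14.5 kcal/mol reaction energy in electronic energy between the minima at the two ends of the path at B3LYP/def2-SVP//B3LYP-D3(BJ)/def2-SVP in the gas phase. Next in line stands a -15.5 kcal/mol reaction energy in electronic energy between the minima at the two ends of the path at M06-2X/def2-TZVP//B3LYP-D3(BJ)/def2-SVP in the gas phase. The remaining level returns a -16.0 kcal/mol reaction energy in electronic energy between the minima at the two ends of the path at ωB97M-V/def2-TZVP//B3LYP-D3(BJ)/def2-SVP in the gas phase.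

Now the shifts in the barrier, in the same order of levels. What does the dispersion term do? Here, at B3LYP-D3(BJ)/def2-SVP, in electronic energy, the D3(BJ) dispersion term raises the barrier, counted from the minimum at the reactant end of the path, by 1.1 kcal/mol. For the next level, set against B3LYP-D3(BJ)/def2-SVP, M06-2X/def2-TZVP//B3LYP-D3(BJ)/def2-SVP raises the barrier, counted from the minimum at the reactant end of the path, by 3.5 kcal/mol, both in electronic energy in the gas phase. And for the remaining one, set against B3LYP-D3(BJ)/def2-SVP, ωB97M-V/def2-TZVP//B3LYP-D3(BJ)/def2-SVP moves the barrier, counted from the minimum at the reactant end of the path, by 0.1 kcal/mol, which counts as about the same, both in electronic energy in the gas phase.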